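Student: How high is the barrier of this cycloaddition, and what does the number depend on?

Let us begin with the structures as drawn. The diene `CS/[CH:7]=[CH:1]/[C:8](C)=[CH2:2]` carries a methylthio group on C7, one end of its four-carbon chain, and a methyl group on C8, the inner carbon next to the unsubstituted methylene end C2. The alkyne `N#C[C:4]#[CH:9]` carries a cyano group on C4, while C9 holds only a hydrogen. In the product `CS[C@@H:7]1[CH:1]=[C:8](C)[CH2:2][CH:9]=[C:4]1C#N` the carbon with the sulfur group is joined to the carbon with the cyano group, and the methylene carbon is joined to the plain alkyne carbon. Two bonds form: C2-C9 is a new bond, and C7-C4 is a new bond. C8-C1 rises to a double bond, C2-C8 drops to a single bond, and C1-C7 drops to a single bond. The former triple bond between C9 and C4 is drawn double in the product. At the saddle point the reacting atoms form a ring of six atoms.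

The saddle point and the minima on both sides of it were optimised at B3LYP-D3(BJ)/def2-SVP in the gas phase; every other level named below is a single point on those geometries. A word on the convention: what follows is electronic energy at B3LYP-D3(BJ)/def2-SVP in the gas phase wherever nothing else is named, with each barrier counted from the separated molecules.

What does the geometry's own level give for the climb? The answer is a barrier in electronic energy above the separated molecules at B3LYP-D3(BJ)/def2-SVP in the gas phase that comes to 7.2 kcal/mol. What do the other levels give on the same set of structures? Taking them one name after another, on the geometries optimised at B3LYP-D3(BJ)/def2-SVP, the saddle point's and those of the minima on both sides, the barrier in electronic energy above the separated molecules in the gas phase comes to 7.2 kcal/mol at B3LYP-D3(BJ)/def2-SVP, 16.1 kcal/mol at B3LYP/6-31G(d), 16.3 kcal/mol at B3LYP/def2-SVP, 14.0 kcal/mol at M06-2X/6-311+G(d,p) and 5.7 kcal/mol at PBE0-D3(BJ)/def2-SVP.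

How does each of these stand against the geometry's own level? To begin, in electronic energy in the gas phase, the change from B3LYP-D3(BJ)/def2-SVP to B3LYP/6-31G(d)//B3LYP-D3(BJ)/def2-SVP raises the barrier, counted from the separated molecules, by 8.8 kcal/mol. Next, in electronic energy in the gas phase, the change from B3LYP-D3(BJ)/def2-SVP to M06-2X/6-311+G(d,p)//B3LYP-D3(BJ)/def2-SVP raises the barrier, counted from the separated molecules, by 6.8 kcal/mol. Then, in electronic energy in the gas phase, the change from B3LYP-D3(BJ)/def2-SVP to PBE0-D3(BJ)/def2-SVP//B3LYP-D3(BJ)/def2-SVP lowers the barrier, counted from the separated molecules, by 1.6 kcal/mol.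

What does the dispersion term alone do here? The calculation separates it out: at B3LYP-D3(BJ)/def2-SVP, in electronic energy, the D3(BJ) dispersion term lowers the barrier, counted from the separated molecules, by 9.1 kcal/mol.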